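Let us begin with what sits on the reacting atoms of `CC(=O)[C:1]#[N+:7][O-:8].CC(=O)OC[C:6]#[C:5]C>>CC(=O)OC[c:6]1[o:8][n:7][c:1](C(C)=O)[c:5]1C`: C1 carries an acetyl group, C5 carries a methyl group, and C6 carries an acetoxymethyl group. On the dipole side, N7 joins C1 to O8. As drawn, from left to right, this step is a 1,3-dipolar cycloaddition of a nitrile oxide to an alkyne. Two bonds form, C1-C5 and O8-C6, so a ring of five atoms closes.

What height should we put on this step from the drawing alone? The forecaster reasoned that the acetyl group on C1 would pull electron density from the dipole and make it more electrophilic at carbon. The main interaction should be that of the occupied orbital of the alkyne with the empty orbital of the dipole. The forecaster assumed that the triple bond would have to distort more than a double bond. Loss of conjugation between the acetyl group and the dipole should add a little to the barrier. For the reaction energy the forecaster reasoned that two pi bonds would become two sigma bonds. The new ring should bring a further gain, and the acetyl group conjugated with it should add a small extra stabilization.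

Before any energy, we fix our terms: the level is ωB97M-V/def2-TZVP//B3LYP-D3(BJ)/def2-SVP in the gas phase, the energies are given in electronic energy and a barrier is counted from the separated molecules, unless something else is named. The calculation places the saddle point at a barrier of 12.9 kcal/mol above the separated molecules, in electronic energy at ωB97M-V/def2-TZVP//B3LYP-D3(BJ)/def2-SVP in the gas phase. On this height, the blind forecast of 11.0 kcal/mol for the barrier in electronic energy above the separated molecules at ωB97M-V/def2-TZVP//B3LYP-D3(BJ)/def2-SVP in the gas phase was 1.9 kcal/mol too low, which counts as a hit.

Now we walk through the kinds of energy. With zero-point energy we have a barrier of 13.6 kcal/mol above the separated molecules, in electronic energy with zero-point energy at ωB97M-V/def2-TZVP//B3LYP-D3(BJ)/def2-SVP in the gas phase. Next comes a barrier of 13.2 kcal/mol above the separated molecules, in enthalpy at ωB97M-V/def2-TZVP//B3LYP-D3(BJ)/def2-SVP in the gas phase. Free energy gives a barrier of 27.1 kcal/mol above the separated molecules, in free energy (harmonic, 1 atm) at ωB97M-V/def2-TZVP//B3LYP-D3(BJ)/def2-SVP in the gas phase. In the treatment of low modes after Grimme, each vibration's entropy lies between that of a harmonic oscillator and that of a free rotor, the softer the vibration the closer to the rotor, while zero-point energy and enthalpy stay harmonic. Under that treatment we arrive at a barrier of 27.5 kcal/mol above the separated molecules, in free energy (low modes after Grimme, 1 atm) at ωB97M-V/def2-TZVP//B3LYP-D3(BJ)/def2-SVP in the gas phase. Now we change the standard state and write a barrier of 25.6 kcal/mol above the separated molecules, in free energy (low modes after Grimme, 1 M) at ωB97M-V/def2-TZVP//B3LYP-D3(BJ)/def2-SVP in the gas phase. The harmonic treatment in that standard state gives a barrier of 25.2 kcal/mol above the separated molecules, in free energy (harmonic, 1 M) at ωB97M-V/def2-TZVP//B3LYP-D3(BJ)/def2-SVP in the gas phase.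

Where does the count start? The two partners also meet in a complex, and from there the climb comes out as a barrier of 17.4 kcal/mol above the complex of the two partners, in electronic energy at ωB97M-V/def2-TZVP//B3LYP-D3(BJ)/def2-SVP in the gas phase. The same start after Grimme gives a barrier of 19.9 kcal/mol above the complex of the two partners, in free energy (low modes after Grimme, 1 atm) at ωB97M-V/def2-TZVP//B3LYP-D3(BJ)/def2-SVP in the gas phase. Counted from the complex of the two partners the barrier in electronic energy at B3LYP-D3(BJ)/def2-SVP in the gas phase is 7.0 kcal/mol higher than counted from the separated molecules. One caution: in a basis of this size each partner borrows the other's basis functions once the two are close, which lowers the complex and the transition state by a few kcal/mol against the separated molecules (basis-set superposition).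

And where does the step lead? The path ends with a reaction energy of -82.6 kcal/mol between the minima at the two ends of the path, in electronic energy at ωB97M-V/def2-TZVP//B3LYP-D3(BJ)/def2-SVP in the gas phase. We also note a reaction energy of -76.6 kcal/mol between the minima at the two ends of the path, in electronic energy at B3LYP-D3(BJ)/def2-SVP in the gas phase. The relaxed molecules give a reaction energy of -88.5 kcal/mol between the separate, relaxed molecules of the two sides, in electronic energy at ωB97M-V/def2-TZVP//B3LYP-D3(BJ)/def2-SVP in the gas phase. The blind forecast of -60.0 kcal/mol for the reaction energy in electronic energy between the separate, relaxed molecules of the two sides at ωB97M-V/def2-TZVP//B3LYP-D3(BJ)/def2-SVP in the gas phase was 28.5 kcal/mol too high.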